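For the fragmentation `[H]/N=C/N(C)C[CH2:7][CH2:5][OH:3]>>[H]/[O+:3]=[C-:5]\[H].[H]/N=C/N(C)C[CH3:7]`, how high is the barrier above the reactant, and what is the reaction energy? The energies are electronic energies at B3LYP-D3/TZVP in the gas phase, each side as the set optimised it, each molecule on its own: the energies and the saddle point come from the RGD1 data set, which assigned the saddle point to this reaction with a trained classifier and reports no path followed from it at a DFT level. Ours are the bond orders (Wiberg, IAO basis) and the IAO charges, at B3LYP-D3(BJ)/def2-SVP on the set's geometries. Give both energies in this convention.

The reactant `[H]/N=C/N(C)C[CH2:7][CH2:5][OH:3]` is a chain in which C5 carries the hydroxyl oxygen O3 and the hydrogen H5 and is bonded to the methylene carbon C7. On the product side stand two molecules: `[H]/[C-:5]=[O+:3]\[H]`, which keeps C5, O3 and one hydrogen on each of them, and `[H]/N=C/N(C)C[CH3:7]`, in which C7 has become a methyl carbon bearing the former H5. Reading the two sides against each other, C5-C7 breaks, C5-H5 breaks, and C7-H5 forms. H5 thus changes its partner from C5 to the neighbouring C7, and the terminal carbon leaves with its oxygen.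

What shape does the transition state take? The reacting atoms C5, H5 and C7 form a ring of three atoms. Where does H5 sit between its two carbons, and how wide is the gap between them? The optimised saddle point has lengths of 1.38 Å for C7-H5 and 1.22 Å for C5-H5 and 2.24 Å for C5-C7 at the transition state. How far has each bond changed there? In bond order, C7-H5 stands at 35% of its change in bond order, C5-H5 stands at 36% of its change in bond order, and C5-C7 stands at 45% of its change in bond order. As an average, the three forming and breaking bonds have made 38% of their change in bond order on average, and the saddle point is early. What has become of the carbon-oxygen bond, drawn single in the reactant and double in the small product? The calculation finds a bond order of 1.19 for C5-O3 at the transition state.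

How high is the climb to this three-membered arrangement? The computed result is an 84.4 kcal/mol barrier above the reactant. How do the two products stand in energy? The step comes out with a 70.9 kcal/mol reaction energy. What remains for the way back is a 13.4 kcal/mol reverse barrier above the separate products.

The answer: a barrier of 84.4 kcal/mol above the reactant at B3LYP-D3/TZVP; a reaction energy of 70.9 kcal/mol at B3LYP-D3/TZVP.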